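`CNC[CH:5](C)[OH:6]`

As drawn, the carbon C5 carries four substituents: a methyl group, a methylene group, the hydrogen H5 and the hydroxyl oxygen O6, which in turn bears H6. The nitrogen stands one carbon away from C5, joined to that methylene carbon and to a second methyl group. Neither the nitrogen nor either methyl group is among the atoms that carry a label in the reaction, which is `CNC[CH:5](C)[OH:6]>>CNC[C:5](C)=[O:6].[H][H]`.

The drawing asks for two bonds to break, C5-H5 and O6-H6, and for one to form, H6-H5. C5-O6 rises to a double bond. Both hydrogens thus leave their heavy atoms and end up bonded to one another in a single molecule, and the alcohol carbon becomes a carbonyl carbon. At the transition state the reacting atoms C5, H5, H6 and O6 form a ring of four atoms.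

It is worth setting out what a forecaster working from these structures alone expected. The forecaster reasoned that H5 on carbon would depart as a hydride-like fragment and that H6 on oxygen would depart as a proton-like one. It reasoned that the new H6-H5 bond would arise from this pair inside a tight four-membered arrangement. The forecaster argued that the geometry would force poor overlap between the breaking C5-H5 bond and the forming H6-H5 bond. The forecaster expected the carbonyl stabilisation to be realised only very late. The methyl group and the methylaminomethyl group on C5 should do little to change that. In the forecaster's view the amine nitrogen could not conjugate with the forming carbonyl and would give only a small inductive assistance. The barrier would therefore lie near that of a simple secondary alcohol. Along the path the forecaster expected C5-H5 to change before H6-H5, since the hydride-like H5 would have to migrate toward H6 before the new bond could take shape. The forecaster judged that the short H6-H5 distance and the partly formed carbonyl would be largely developed at the saddle point, so the transition state should be late. The forecaster pictured a single saddle point and a concerted but asynchronous motion, and it concluded that the path would run in one stage.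

The discussion now turns to the calculation, and two conventions apply from here on. The level is B3LYP-D3(BJ)/def2-SVP in the gas phase and the energies are given in electronic energy, unless something else is named; a barrier is counted from the minimum at the reactant end of the path. Where bonds are compared, by bond order is meant the Wiberg bond order in the IAO basis.

Three distances and three bond orders are the things to read at each point of the path: those of H6-H5, C5-H5 and O6-H6. 5% into the stretch of the path in which the bonds change, the electronic energy at B3LYP-D3(BJ)/def2-SVP in the gas phase stands at 38.7 kcal/mol above the minimum at the reactant end of the path; H6-H5 is 1.45 Å long (bond order 0.01), C5-H5 is 1.25 Å long (0.87), O6-H6 is 1.00 Å long (0.76).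

Where on the path does the saddle point sit, and how high does it stand? The transition state comes at 47% of the stretch of the path in which the bonds change. The climb to that point comes out as an 85.4 kcal/mol barrier in electronic energy above the minimum at the reactant end of the path at B3LYP-D3(BJ)/def2-SVP in the gas phase. Beside it stands an 87.5 kcal/mol barrier in electronic energy above the minimum at the reactant end of the path at ωB97M-V/def2-TZVP//B3LYP-D3(BJ)/def2-SVP in the gas phase. Turning to the height, the blind forecast of 82.0 kcal/mol for the barrier in electronic energy above the minimum at the reactant end of the path at B3LYP-D3(BJ)/def2-SVP in the gas phase was 3.4 kcal/mol too low. The blind forecast that the transition state would be late does not hold: judged by how far the bond changes have come, the transition state is central.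

Do C5-H5, O6-H6 and H6-H5 change together or one after the other? Bond by bond, O6-H6 reaches half of its change at 32% of the stretch of the path in which the bonds change, C5-H5 reaches half of its change at 40% of that stretch, and H6-H5 reaches half of its change at 60% of that stretch. The saddle point itself offers a further comparison. At the transition state, C5-H5 is further along than H6-H5, and at the transition state, H6-H5 is less advanced than O6-H6. On the sequence, the blind forecast that C5-H5 would change before H6-H5 along the path has the numbers leaning in its favour: they put C5-H5 ahead, though not by enough on every measure for a firm call. The forecast that the path would run in one stage holds: the path has a single stage.

The same three bonds remain the things to look at on the far side of the saddle point. 91% into the stretch of the path in which the bonds change, the electronic energy at B3LYP-D3(BJ)/def2-SVP in the gas phase stands at 53.0 kcal/mol above the minimum at the reactant end of the path; H6-H5 is 0.76 Å long (bond order 0.81), C5-H5 is 1.85 Å long (0.04), O6-H6 is 1.81 Å long (0.00).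

At 91% of that stretch the path is not yet at its end: the energy there lies 34.4 kcal/mol above the minimum at the product end of the path. The step comes with a reaction energy in electronic energy between the minima at the two ends of the path at B3LYP-D3(BJ)/def2-SVP in the gas phase that comes to 18.6 kcal/mol.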